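A: Read the reactant `[H]/N=[C:7](/[N:4]=[C:3](\C)N)[C:9](N)=O` as drawn. C9 is the carbon of a primary amide group and it sits on C7. C7 also carries a doubly bonded imino nitrogen and a single bond to N4. N4 is doubly bonded to C3, and C3 bears a methyl group and an amino group.

B: And the product?

A: `C[C:3](N)([N:4]=[C:7]=N)[C:9](N)=O`. The amide carbon now sits on C3, which has four single bonds. C7 has two double bonds, one to N4 and one to the terminal nitrogen.

B: So which bonds change?

A: C9-C3 forms and C9-C7 breaks. C3-N4 drops to a single bond, and C7-N4 rises to a double bond. The reacting atoms C9, C7, N4 and C3 make a ring of four atoms at the transition state.

B: What would one say from the structures alone, before any number?

A: The forecaster reasoned that a migrating carbon in so small a ring could not overlap properly with both termini at once. It reasoned that the amide group would be a poor migrating group, since nothing should stabilise it as it shifts. The forecaster thought that the delocalisation of the reactant would be disturbed while that of the product would be only partly built. From this the forecaster expected a high barrier.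

B: And the geometry?

A: Both partial bonds were expected to be long. The forecaster pictured C7 as already bending toward its linear product shape, while C3 was thought to be still a reluctant planar carbon. The breaking bond should then be further along than the forming one.

B: Then what are the two distances at the saddle point?

A: The calculation gives 2.30 Å for C9-C3 and 2.15 Å for C9-C7 at the transition state. On the forming bond: the forecast of 2.15 Å for C9-C3 is 0.15 Å shorter than the calculated value and counts as a hit. On the breaking bond: the forecast of 2.05 Å for C9-C7 is 0.10 Å shorter than the calculated value and counts as a hit.

B: Distances are one gauge. How far has each bond come in bond order?

A: A definition comes before that: by bond order is meant the Wiberg bond order in the IAO basis, by charge the IAO charge, at B3LYP-D3(BJ)/def2-SVP on the data set's geometries. The calculation gives a bond order of 0.24 for C9-C3 at the transition state and a bond order of 0.32 for C9-C7. As shares of the change: C9-C3 has made 26% of its change in bond order, and C9-C7 has made 65% of its change in bond order.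

B: On the two changing bonds, then?

A: The blind forecast that C9-C7 would be further along than C9-C3 at the transition state holds: at the transition state, C9-C3 is less advanced than C9-C7.

B: What of the two carbon-nitrogen bonds in the ring?

A: The calculation gives a bond order of 1.56 for C7-N4 at the transition state and a bond order of 1.09 for C3-N4.

B: Where does the saddle point stand between the two sides?

A: On the average: the two forming and breaking bonds have made 45% of their change in bond order on average, and this is a central transition state.

B: Now the energies. What is the convention?

A: It is this: unless something else is named, an energy here is an electronic energy at B3LYP-D3/TZVP in the gas phase, and a barrier is counted from the reactant as the data set optimised it on its own. The energies are the RGD1 data set's own, at B3LYP-D3/TZVP; the set assigned the saddle point to this reaction with a trained classifier and reports no path followed from it at a DFT level; bond orders and charges are ours, at B3LYP-D3(BJ)/def2-SVP on the data set's geometries.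

B: How high is the barrier?

A: The calculation gives a barrier in electronic energy at B3LYP-D3/TZVP in the gas phase (above the reactant as the data set optimised it on its own) that comes to 71.2 kcal/mol. On the barrier: the blind forecast of 48.0 kcal/mol for the barrier in electronic energy at B3LYP-D3/TZVP in the gas phase (above the reactant as the data set optimised it on its own) lies 23.2 kcal/mol under the calculated value.

B: How do the two sides compare?

A: The calculation gives a 9.7 kcal/mol reaction energy in electronic energy at B3LYP-D3/TZVP in the gas phase (between the molecules of the two sides, each as the data set optimised it on its own).

B: And the way back?

A: For the back reaction the calculation gives a 61.5 kcal/mol reverse barrier in electronic energy at B3LYP-D3/TZVP in the gas phase (above the product as the data set optimised it on its own).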